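`o1[cH:2][cH:7][cH:4][cH:6]1.C[C:1]([N+](=O)[O-])=[CH2:8]`

Let us draw it and look at what sits where. In `[cH:4]1[cH:7][cH:2]o[cH:6]1` the ring oxygen is bonded to both C2 and C6, the two carbons that will react, and each of them bears one hydrogen. On the other partner, C8 is a bare methylene end, and C1 carries a methyl group plus the group that we vary. With the nitro group in place, the whole change reads `o1[cH:2][cH:7][cH:4][cH:6]1.C[C:1]([N+](=O)[O-])=[CH2:8]>>C[C@:1]1([N+](=O)[O-])[C@H:6]2O[C@H:2]([CH:7]=[CH:4]2)[CH2:8]1`. Two bonds form, C2-C8 and C6-C1, and the reacting atoms make a ring of six atoms at the transition state. C7-C4 rises to a double bond. C2-C7 drops to a single bond, C4-C6 drops to a single bond, and C8-C1 drops to a single bond.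

Now the five partners, in the order nitro, methylsulfonyl, acetyl, cyano, formyl: `[CH2:8]=[C:1](C)[N+](=O)[O-]`, `[CH2:8]=[C:1](C)S(C)(=O)=O`, `[CH2:8]=[C:1](C)C(C)=O`, `[CH2:8]=[C:1](C)C#N` and `[CH2:8]=[C:1](C)C=O`. Every varied group is bonded directly to C1, a reacting atom. The nitro group reaches C1 through nitrogen, the methylsulfonyl group through sulfur, and the acetyl, cyano and formyl groups through carbon. The acetyl and formyl groups share a carbon-oxygen double bond at that carbon, and the cyano group has a carbon-nitrogen triple bond there.

What would we guess from the drawings alone? The forecaster expected that the barrier would depend mainly on how strongly the group on C1 lowers the empty orbital of the alkene. The forecaster reasoned that the nitro group would be the strongest acceptor and compact, so it should give the lowest barrier. The formyl group should come next, as the next best acceptor and a small one. The acetyl group should sit just above formyl, because its extra methyl would donate into the carbonyl. The cyano group was thought to polarize the double bond less than a conjugated carbonyl, so it should come after acetyl. The methylsulfonyl group should give the highest barrier, because the forecaster reasoned that it would withdraw mostly by induction and take up the most room at C1.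

One convention goes on the board at this point: barriers are counted from the separated molecules; unless something else is named they are given in electronic energy, in the gas phase, at ωB97M-V/def2-TZVP//B3LYP-D3(BJ)/def2-SVP. The members are compared by their exo transition states, and the endo ones are left out. Now the barriers. The blind forecast that the barriers would rise in the order the nitro member, the formyl member, the acetyl member, the cyano member and the methylsulfonyl member does not hold: in rising order of the barrier in electronic energy above the separated molecules at ωB97M-V/def2-TZVP//B3LYP-D3(BJ)/def2-SVP in the gas phase: the methylsulfonyl member, 19.2 kcal/mol, and the nitro member, 19.4 kcal/mol, about the same; the cyano member, 21.7 kcal/mol, and the acetyl member, 22.1 kcal/mol, and the formyl member, 22.5 kcal/mol, about the same. On the board that leaves a range of 3.3 kcal/mol between the lowest and the highest value of the barrier in electronic energy above the separated molecules at ωB97M-V/def2-TZVP//B3LYP-D3(BJ)/def2-SVP in the gas phase in the series.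

What else changes from member to member? We take the reaction energy. In rising order of the reaction energy in electronic energy between the separate, relaxed molecules of the two sides at ωB97M-V/def2-TZVP//B3LYP-D3(BJ)/def2-SVP in the gas phase: the methylsulfonyl member, -15.9 kcal/mol; the nitro member, -14.7 kcal/mol; the cyano member, -11.7 kcal/mol; the acetyl member, -10.2 kcal/mol, and the formyl member, -9.9 kcal/mol, about the same. Does the reaction energy go along with the barrier here?

Among the five members, in every pair that differs in both, the lower barrier in electronic energy above the separated molecules at ωB97M-V/def2-TZVP//B3LYP-D3(BJ)/def2-SVP in the gas phase goes with the lower reaction energy between the separate, relaxed molecules of the two sides.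

Next come the distances at the transition state. In rising order of the length of C6-C1 at the transition state: the methylsulfonyl member, 2.29 Å; the nitro member, 2.36 Å, and the cyano member, 2.37 Å, about the same; the acetyl member, 2.46 Å; the formyl member, 2.54 Å. Does the C6-C1 distance go along with the barrier?

Among the five members, in every pair that differs in both, the lower barrier in electronic energy above the separated molecules at ωB97M-V/def2-TZVP//B3LYP-D3(BJ)/def2-SVP in the gas phase goes with the shorter C6-C1 distance at the transition state; in one further pair the barrier differs though that distance does not.

Now the bond orders. By bond order is meant the Wiberg bond order in the IAO basis, at B3LYP-D3(BJ)/def2-SVP. The transition state is central in all five members. We look at one member closely. On average the two forming bonds stand at 43% of their change in bond order at the transition state of the formyl member, and at the transition state of the formyl member, C6-C1 is less advanced than C2-C8. For the sulfur case, on average the two forming bonds stand at 46% of their change in bond order at the transition state of the methylsulfonyl member. How evenly do the two new bonds change? We write down a synchronicity of 0.58 at the transition state of the formyl member, a synchronicity of 0.66 at the transition state of the acetyl member and a synchronicity of 0.73 at the transition state of the cyano member. The other two members have a synchronicity of 0.70 at the transition state of the nitro member and a synchronicity of 0.83 at the transition state of the methylsulfonyl member.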